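Let us begin with what you can read off the drawing of `C=[CH:4][C:1](=C)[CH:9](C)[OH:7]`. C9 is a carbinol carbon: it carries a methyl group, one hydrogen, the hydroxyl oxygen O7 and a bond to C1. O7 holds H7. C1 is the inner carbon of a diene; it bears a terminal methylene group and is joined to C4. C4 carries H4 and the other terminal methylene group.

Which bonds must change? The whole step is `C=[CH:4][C:1](=C)[CH:9](C)[OH:7]>>C[CH:9]=[O:7].C=[C:4]=[C:1]=C.[H][H]`. C9-C1 breaks, O7-H7 breaks, C4-H4 breaks, and H7-H4 forms. C9-O7 rises to a double bond and C4-C1 rises to a double bond. Count the reacting atoms round: H4, C4, C1, C9, O7, H7. That is a ring of six atoms. Out of it come `CC=O`, `C=C=C=C` and `[H][H]`.

What would one expect from the structures alone? The forecaster reasoned that a vinylic bond to hydrogen should be very costly to break. It reasoned that the cumulated product should pay back little of that cost, and that only the new carbonyl double bond should help. The forecaster thought that a protic H7 and a somewhat hydridic H4 should ease their pairing, and from all this it guessed its value for the barrier. On timing, the forecaster argued that C4-H4 should be stretched substantially before H4 could bind to H7. Since the step was expected to cost much energy, the transition state should lie late. The forecaster pictured a single transition state but a path in two stages, with the hydrogen pairing expected first and the carbon-carbon scission expected afterwards.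

Now walk the path. Two conventions before any number. On energies: unless something else is named, an energy here is an electronic energy at B3LYP-D3(BJ)/def2-SVP in the gas phase, and a barrier is counted from the minimum at the reactant end of the path. On bonds: the bond orders are of Wiberg's kind, in the IAO basis.

Where is the top, and where do the four bonds of the ring stand there? The calculation gives that at 61% of the stretch of the path in which the bonds change the electronic energy at B3LYP-D3(BJ)/def2-SVP in the gas phase is 99.4 kcal/mol above the minimum at the reactant end of the path, with H7-H4 at 0.87 Å (bond order 0.62), C4-H4 at 1.62 Å (0.25), C9-C1 at 2.28 Å (0.28), O7-H7 at 1.45 Å (0.25). On the position: the blind forecast that the transition state would be late holds: judged by how far the bond changes have come, the transition state is late.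

How high is that? The calculation gives a barrier of 99.4 kcal/mol in electronic energy above the minimum at the reactant end of the path at B3LYP-D3(BJ)/def2-SVP in the gas phase. Beside it stands a barrier of 110.3 kcal/mol in electronic energy above the minimum at the reactant end of the path at ωB97M-V/def2-TZVP//B3LYP-D3(BJ)/def2-SVP in the gas phase. On the height: the blind forecast of 64.0 kcal/mol for the barrier in electronic energy above the minimum at the reactant end of the path at B3LYP-D3(BJ)/def2-SVP in the gas phase came out 35.4 kcal/mol too low.

Next, look at the two bonds that give up the hydrogens. According to the calculation, along the path C4-H4 and O7-H7 change together. And the new bond between the two hydrogens? On the sequence: the blind forecast that C4-H4 would change before H7-H4 along the path has the numbers leaning for it: the bond orders at the transition state put C4-H4 ahead, though not by enough on every measure for a firm call. On the shape of the path: the forecast that the path would run in two stages does not hold: the path runs in one stage.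

Finally go on to the product end and look at the three fragments as they part, above all at the distance between the two hydrogens and at the gap between C9 and C1. The calculation gives that at 97% of the stretch of the path in which the bonds change the electronic energy at B3LYP-D3(BJ)/def2-SVP in the gas phase is 87.7 kcal/mol above the minimum at the reactant end of the path, with H7-H4 at 0.77 Å (bond order 0.91), C4-H4 at 2.13 Å (0.03), C9-C1 at 2.46 Å (0.07), O7-H7 at 1.80 Å (0.06).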